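The one bond that has to break in `CO[C:3]1=[CH:7][C@H:8](Cc2ccccc2)[C:5]1=O>>CO[C:3](/[CH:7]=[CH:8]\Cc1ccccc1)=[C:5]=O` is C5-C8, and no pair of atoms that was apart in the reactant becomes bonded. The reactant is built on a four-membered ring. A methoxy group sits on C3 and a benzyl group on C8. As drawn, C3-C7 drops to a single bond, while C5-C3 rises to a double bond and C7-C8 rises to a double bond. On the right-hand side the oxygen stays on C5, the methoxy group stays on C3, and the benzyl group hangs on the new alkene end at C8. As drawn, from left to right, this step is an electrocyclic ring opening of a cyclobutenone to a vinylketene.

How high does the saddle point stand above the reactant? Does that height stay put when bare electronic energy gives way to zero-point energy, enthalpy and free energy, and do the handling of soft vibrations and the standard state move it? And where does the path end?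

Each figure that comes now belongs to one and the same saddle point. Barriers are counted from the reactant at its lowest located minimum; unless something else is named they are given in electronic energy, in the gas phase, at ωB97M-V/def2-TZVP//B3LYP-D3(BJ)/def2-SVP. Bare electronic energy comes first, and here the step faces a 37.4 kcal/mol barrier in electronic energy above the reactant at its lowest located minimum at ωB97M-V/def2-TZVP//B3LYP-D3(BJ)/def2-SVP in the gas phase. The vibrational zero point is the next term to enter, and with it the step shows a 35.5 kcal/mol barrier in electronic energy with zero-point energy above the reactant at its lowest located minimum at ωB97M-V/def2-TZVP//B3LYP-D3(BJ)/def2-SVP in the gas phase. At B3LYP-D3(BJ)/def2-SVP in the gas phase, electronic energy with zero-point energy in place of electronic energy lowers the barrier, counted from the reactant at its lowest located minimum, by 1.9 kcal/mol.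

Thermal terms come in next, and the step carries a 35.6 kcal/mol barrier in enthalpy above the reactant at its lowest located minimum at ωB97M-V/def2-TZVP//B3LYP-D3(BJ)/def2-SVP in the gas phase. Harmonic free energy then brings a 35.6 kcal/mol barrier in free energy (harmonic, 1 atm) above the reactant at its lowest located minimum at ωB97M-V/def2-TZVP//B3LYP-D3(BJ)/def2-SVP in the gas phase. At B3LYP-D3(BJ)/def2-SVP in the gas phase, free energy (harmonic, 1 atm) in place of electronic energy lowers the barrier, counted from the reactant at its lowest located minimum, by 1.8 kcal/mol.

The harmonic picture is not the only way to treat soft vibrations. The treatment of low modes after Grimme gives each vibration an entropy between that of a harmonic oscillator and that of a free rotor, closer to the rotor the softer the vibration, while zero-point energy and enthalpy stay harmonic. That treatment gives a 35.6 kcal/mol barrier in free energy (low modes after Grimme, 1 atm) above the reactant at its lowest located minimum at ωB97M-V/def2-TZVP//B3LYP-D3(BJ)/def2-SVP in the gas phase.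

The standard state remains as the final choice. On the molar scale, the harmonic treatment gives a 35.6 kcal/mol barrier in free energy (harmonic, 1 M) above the reactant at its lowest located minimum at ωB97M-V/def2-TZVP//B3LYP-D3(BJ)/def2-SVP in the gas phase. The treatment of low modes on that scale gives a 35.6 kcal/mol barrier in free energy (low modes after Grimme, 1 M) above the reactant at its lowest located minimum at ωB97M-V/def2-TZVP//B3LYP-D3(BJ)/def2-SVP in the gas phase.

Where, then, does the step lead? The path has a reaction energy of 13.2 kcal/mol in electronic energy between the minima at the two ends of the path at B3LYP-D3(BJ)/def2-SVP in the gas phase. It also has a reaction energy of 15.2 kcal/mol in electronic energy between the minima at the two ends of the path at ωB97M-V/def2-TZVP//B3LYP-D3(BJ)/def2-SVP in the gas phase.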